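Student: If a paper quotes one barrier for this cycloaddition, how far does that number depend on the level named beside it?

Tutor: Let us begin with the structures as drawn. The diene is `CN(C)/[CH:5]=[CH:2]/[CH:4]=[CH2:3]`. Its four reacting carbons run C5, C2, C4, C3; C5 carries the dimethylamino group, and C3 is an unsubstituted methylene end. The partner is `COC(=O)[CH:1]=[CH2:9]`, in which C1 bears the methyl ester group and C9 is the methylene end. The product `COC(=O)[C@H:1]1[CH2:3][CH:4]=[CH:2][C@H:5](N(C)C)[CH2:9]1` holds a six-membered carbon ring. To reach it, C3-C1 forms and C5-C9 forms. C3-C4, C2-C5 and C1-C9 each drop to a single bond, while C4-C2 rises to a double bond. Note which ends are joined: the carbon with the amino group bonds to the methylene end of the acrylate, and the carbon with the ester bonds to the methylene end of the diene. At the saddle point the reacting atoms make a ring of six atoms, the diene is s-cis, and the approach is exo.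

The saddle point and the minima on both sides were optimised at B3LYP-D3(BJ)/def2-SVP; every other level is a single point on those structures. What does each level make of the climb, and of the energy released? One convention comes before any number: unless something else is named, an energy here is an electronic energy at B3LYP-D3(BJ)/def2-SVP in the gas phase, and a barrier is counted from the separated molecules.

The geometry's own level yields a barrier of 12.5 kcal/mol in electronic energy above the separated molecules at B3LYP-D3(BJ)/def2-SVP in the gas phase. Beside it stands a reaction energy in electronic energy between the separate, relaxed molecules of the two sides at B3LYP-D3(BJ)/def2-SVP in the gas phase that comes to -35.7 kcal/mol.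

Now the same functional and basis set with the correction term left off. Here the step has a barrier of 23.5 kcal/mol in electronic energy above the separated molecules at B3LYP/def2-SVP//B3LYP-D3(BJ)/def2-SVP in the gas phase. As for the shift, set against B3LYP-D3(BJ)/def2-SVP, B3LYP/def2-SVP//B3LYP-D3(BJ)/def2-SVP raises the barrier, counted from the separated molecules, by 11.0 kcal/mol, both in electronic energy in the gas phase. The two sides are separated by a reaction energy in electronic energy between the separate, relaxed molecules of the two sides at B3LYP/def2-SVP//B3LYP-D3(BJ)/def2-SVP in the gas phase that comes to -25.7 kcal/mol.

Next comes another functional on the same basis set, with a barrier of 10.0 kcal/mol in electronic energy above the separated molecules at PBE0-D3(BJ)/def2-SVP//B3LYP-D3(BJ)/def2-SVP in the gas phase. Set against B3LYP-D3(BJ)/def2-SVP, PBE0-D3(BJ)/def2-SVP//B3LYP-D3(BJ)/def2-SVP lowers the barrier, counted from the separated molecules, by 2.4 kcal/mol, both in electronic energy in the gas phase.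

Changing the basis set under that functional, the calculation finds a barrier of 12.8 kcal/mol in electronic energy above the separated molecules at PBE0-D3(BJ)/def2-TZVP//B3LYP-D3(BJ)/def2-SVP in the gas phase. Set against B3LYP-D3(BJ)/def2-SVP, PBE0-D3(BJ)/def2-TZVP//B3LYP-D3(BJ)/def2-SVP moves the barrier, counted from the separated molecules, by 0.4 kcal/mol, which counts as about the same, both in electronic energy in the gas phase.

One level remains, and it assigns the step a barrier of 19.5 kcal/mol in electronic energy above the separated molecules at ωB97X-D/def2-TZVP//B3LYP-D3(BJ)/def2-SVP in the gas phase. Set against B3LYP-D3(BJ)/def2-SVP, ωB97X-D/def2-TZVP//B3LYP-D3(BJ)/def2-SVP raises the barrier, counted from the separated molecules, by 7.0 kcal/mol, both in electronic energy in the gas phase.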